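Let us put the reactant on the board as it stands at its own end of the path, every bond still as drawn: `[H]/[N:5]=[C:3](\[CH:4]=[C:2](N)N)[NH:1]N`. C3 is the carbon in the middle. It carries the imine nitrogen N5 through a double bond, the hydrazine nitrogen N1 through a single bond, and the carbon C4. C4 in turn is doubly bonded to C2, and C2 holds two amino groups. The product we write next to it: `N[C:2](N)([CH:4]=[C:3]=[NH:5])[NH:1]N`. Here N1, with its own amino group still attached, is found on C2, and the chain from C4 through C3 to N5 is drawn with two double bonds in a row.

So we can read the bookkeeping straight off the two drawings. N1-C2 forms. N1-C3 breaks. C2-C4 drops to a single bond, and C3-C4 rises to a double bond. The hydrazine group walks from one end of a three-carbon unit to the other, and the atoms N1, C2, C4 and C3 make up a ring of four atoms at the transition state.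

What do we want to know? Where along the path does the transition state lie? Do the two bonds at N1 change at once, or one and then the other? And how high is the climb?

Two conventions for the board. On the energies, what follows is electronic energy at B3LYP-D3(BJ)/def2-SVP in the gas phase wherever nothing else is named, with each barrier counted from the minimum at the reactant end of the path. On the bonds, bond orders are Wiberg bond orders in the IAO basis.

Now we walk along the path and keep our eyes on N1 and its two carbon partners, C2 and C3. The calculation gives us a place to stop: 25% into the stretch of the path in which the bonds change, the electronic energy at B3LYP-D3(BJ)/def2-SVP in the gas phase stands at 37.4 kcal/mol above the minimum at the reactant end of the path; N1-C2 is 2.32 Å long (bond order 0.10), N1-C3 is 1.48 Å long (0.92).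

Next we look at the same two distances again, further along, and at the energy that goes with them. At our second stop, 75% into that stretch the energy stands at 54.0 kcal/mol; N1-C2 is 1.61 Å long (bond order 0.75), N1-C3 is 1.84 Å long (0.47). As for our question of place, the transition state comes at 75% of the stretch of the path in which the bonds change.

The question of sequence is still open on the board. According to the calculation, along the path N1-C2 changes before N1-C3.

That leaves the height. For the migration of N1 the calculation gives a 54.0 kcal/mol barrier in electronic energy above the minimum at the reactant end of the path at B3LYP-D3(BJ)/def2-SVP in the gas phase. On the same geometries, the second treatment gives a 51.5 kcal/mol barrier in electronic energy above the minimum at the reactant end of the path at ωB97M-V/def2-TZVP//B3LYP-D3(BJ)/def2-SVP in the gas phase.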